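`n1c(-c2c(cc(cc2)CN2CC(C(O)=O)C2)F)sc2c[c:2]([C:3]([N:1]3[C:5](C)(C)SC[CH2:4]3)=[O:7])[cH:6]cc12`

The bond C3-N1 is the part that moves here, the link between a carbonyl carbon and a ring nitrogen in this molecule: `n1c(-c2c(cc(cc2)CN2CC(C(O)=O)C2)F)sc2c[c:2]([C:3]([N:1]3[C:5](C)(C)SC[CH2:4]3)=[O:7])[cH:6]cc12`. No bond forms or breaks: this is a rotation around the carbon-nitrogen bond in a tertiary amide.

N1 sits in a saturated ring that also holds a sulfur atom, and its ring neighbours differ. C4 is a plain methylene, whereas C5 carries a pair of methyl groups and the sulfur. C3 holds O7 and the aromatic carbon C2, which belongs to the benzene half of a benzothiazole; C6 is the ring carbon bearing hydrogen next to C2. Far along that aromatic arm come a fluorinated phenyl ring, a methylene and an azetidine with its carboxylic acid, all of them well away from the moving bond. Both energies and geometries were taken from OrbMol v2, a neural network potential.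

The drawing leaves several things open. Which ring neighbour of N1 faces O7 at each end of the turn? How far does C3-N1 stretch on the way up? Does N1 keep its three bonds in one plane, or does it fold? Does the aromatic ring sit still while the amide turns? And how large is the barrier?

Take the ring neighbours first. At the start C5 stands on the side of O7, and at the end C4 does. The torsion O7-C3-N1-C4 reads 65° at the transition state, against about 170° at the start and about 10° at the end. At the start the torsion angle O7-C3-N1-C5 is about -5°, at the transition state -59°, at the end about -140°. At the transition state C5 and C4 straddle the carbonyl plane and lean toward O7.

Now the bond itself and its nitrogen. C3-N1 reads 1.44 Å at the saddle, against 1.36 Å at the start and 1.38 Å at the end. The angle sum at N1 moves from 360° through about 335° in the transition state to 354°. At the transition state C3-O7 stands at 1.21 Å; it is 1.22 Å at the start and 1.22 Å at the end.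

Then the aromatic arm. A turn about C3-C2 comes with the motion. At the saddle point the tilt about C3-C2, counted from flat, comes to about 5°; it is about 55° at the start and about 45° at the end. At the saddle point C3-C2 reads 1.49 Å; it is 1.50 Å at the start and 1.50 Å at the end.

On to the energies. Gas-phase electronic energy is meant, measured from the starting minimum, save where noted.

The turn costs a barrier of 11.0 kcal/mol in electronic energy. The path was traced from one starting conformer.

The step ends 3.4 kcal/mol above its start in electronic energy. The potential approximates ωB97M-V/def2-TZVPD.

The same saddle point sits at 7.6 kcal/mol in electronic energy for the reverse step. Thermal corrections give 11.5 kcal/mol as the free energy of activation at 298 K (Grimme's treatment of low modes). In free energy at 298 K the end lies at 3.7 kcal/mol against the start. Only one of the two ways over the top was followed.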